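Look at the two molecules with me before any energy is named. `[CH:5]#[N+:3][NH-:7]` is a chain of three heavy atoms: C5 carries one hydrogen, N3 in the middle is drawn with the positive charge, and N7 at the other end carries one hydrogen and the negative charge. `C[C:2](CO)=[CH2:8]` is an alkene. What sits on its two carbons? C8 is a plain methylene end, while C2 bears a methyl group and a hydroxymethyl group. Now read the product, `C[C@@:2]1(CO)[NH:7][N:3]=[CH:5][CH2:8]1`. Two bonds form: C5-C8 is a new bond and N7-C2 is a new bond. C8-C2 drops to a single bond, and C5-N3 drops from a triple to a double bond. The reacting atoms form a ring of five atoms at the transition state, and C2 ends up as a stereocentre with four different neighbours.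

How high is the saddle point above the two molecules? And how many answers does that question have, when you change only the kind of energy? You need a convention at this point. Here it is: unless something else is named, an energy here is an electronic energy at ωB97M-V/def2-TZVP on geometries from B3LYP-D3(BJ)/def2-SVP in the gas phase, and a barrier is counted from the separated molecules. For this cycloaddition the computed result is a barrier in electronic energy above the separated molecules at ωB97M-V/def2-TZVP//B3LYP-D3(BJ)/def2-SVP in the gas phase that comes to 5.4 kcal/mol.

The next kind of energy brings in zero-point energy. Zero-point energy is the vibrational energy that a molecule keeps even in its lowest vibrational state. With it you get a barrier in electronic energy with zero-point energy above the separated molecules at ωB97M-V/def2-TZVP//B3LYP-D3(BJ)/def2-SVP in the gas phase that comes to 7.2 kcal/mol. What about enthalpy? Here going from electronic energy to enthalpy at B3LYP-D3(BJ)/def2-SVP in the gas phase moves the barrier, counted from the separated molecules, by 0.9 kcal/mol, which counts as about the same.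

Now comes free energy, and you can watch the correction itself: going from electronic energy to free energy (harmonic, 1 atm) at B3LYP-D3(BJ)/def2-SVP in the gas phase raises the barrier, counted from the separated molecules, by 13.6 kcal/mol. The same saddle point then carries a barrier in free energy (harmonic, 1 atm) above the separated molecules at ωB97M-V/def2-TZVP//B3LYP-D3(BJ)/def2-SVP in the gas phase that comes to 19.0 kcal/mol. Does the treatment of the low modes matter? Handled that way, the step has a barrier in free energy (low modes after Grimme, 1 atm) above the separated molecules at ωB97M-V/def2-TZVP//B3LYP-D3(BJ)/def2-SVP in the gas phase that comes to 19.2 kcal/mol. One thing is left to change, the standard state. With the harmonic treatment the calculation finds a barrier in free energy (harmonic, 1 M) above the separated molecules at ωB97M-V/def2-TZVP//B3LYP-D3(BJ)/def2-SVP in the gas phase that comes to 17.2 kcal/mol. Change both the low modes and the standard state, and you arrive at a barrier in free energy (low modes after Grimme, 1 M) above the separated molecules at ωB97M-V/def2-TZVP//B3LYP-D3(BJ)/def2-SVP in the gas phase that comes to 17.3 kcal/mol.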